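Student: How does a methyl group get from the tert-butyl carbon to the carbamate carbon in this peroxide, and what does the trip cost?

Start with the drawn structure, `C[C:8](C)([O:5][O:1][C:7](N)=O)[CH3:3]`. C8 is a quaternary carbon that carries three methyl groups, one of them C3, and the peroxide oxygen O5. O5 is bonded to O1, and O1 to C7, the carbonyl carbon, which also bears an amino group. The products are `C[C:8](C)=[O+:5][O-:1]` and `N[C:7](=O)[CH3:3]`. Reading one side against the other, C8-C3 breaks, C7-O1 breaks, and C3-C7 forms. C8-O5 rises to a double bond, while the link between O5 and O1 stays in place.

Before any number, here is what a forecaster who saw only the structures made of it. The forecaster reasoned that a plain methyl group has no lone pair or pi system to support a bridged arrangement. It reasoned that an alkyl group would migrate reluctantly between two carbons separated by a two-atom tether. The forecaster thought that the carbonyl and amino groups on C7 could not make up for the lost carbon-oxygen bond and the creation of the charge-separated fragment, so a high barrier was expected. The forecaster assumed a late transition state, and so it expected the breaking C8-C3 bond to be further advanced than the forming C3-C7 bond.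

Now the saddle point itself. The optimised structure has lengths of 1.99 Å for C3-C7 and 1.69 Å for C7-O1 and 2.31 Å for C8-C3 at the transition state. For the bond being made, the forecast of 2.05 Å for C3-C7 came out 0.06 Å too long, which counts as a hit. The forecast of 2.15 Å for C8-C3 came out 0.16 Å too short.

How far has each bond come? A word on definitions: the bond orders are of Wiberg's kind, in the IAO basis and the charges are IAO charges. On that scale, C8-C3 stands at 70% of its change in bond order at the transition state, and C3-C7 stands at 54% of its change in bond order. The carbon-oxygen bond is next: C7-O1 stands at 43% of its change in bond order. Of the two bonds that break, at the transition state, C7-O1 is less advanced than C8-C3. As to the methyl group's two carbon partners, the blind forecast that C8-C3 would be further along than C3-C7 at the transition state has the numbers leaning in its favour: they put C8-C3 ahead, though not by enough on every measure for a firm call. The calculation also says where the saddle point lies and how the path is shaped: the transition state is central, and the path runs in one stage.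

Only now does the cost come in, and the convention goes with it: the level is B3LYP-D3(BJ)/def2-SVP in the gas phase and the energies are given in electronic energy, unless something else is named; a barrier is counted from the minimum at the reactant end of the path. The calculation finds a barrier in electronic energy above the minimum at the reactant end of the path at B3LYP-D3(BJ)/def2-SVP in the gas phase that comes to 99.3 kcal/mol. The step ends with a 37.0 kcal/mol reaction energy in electronic energy between the minima at the two ends of the path at B3LYP-D3(BJ)/def2-SVP in the gas phase. On the height of the climb, the blind forecast of 56.0 kcal/mol for the barrier in electronic energy above the minimum at the reactant end of the path at B3LYP-D3(BJ)/def2-SVP in the gas phase came out 43.3 kcal/mol too low.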